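Start with the drawn structures. In `Clc1ccc(/[CH:5]=[S+:2]/[O-:6])cc1` the chain C5, S2, O6 carries the chlorophenyl ring on C5, and C5 also keeps one hydrogen. The alkyne partner is `OC[C:3]#[CH:7]` in the hydroxymethyl member and `C[C:3]#[CH:7]` in the methyl member. In both, C7 is the terminal carbon with its hydrogen, and C3 is the inner carbon, which bears the group that varies. That group is the one difference between the two reactions: hydroxymethyl against methyl. It sits directly on a reacting atom. C3 is where the new bond from O6 arrives.

The whole step for the hydroxymethyl member is `Clc1ccc(/[CH:5]=[S+:2]/[O-:6])cc1.OC[C:3]#[CH:7]>>OC[C:3]1=[CH:7][C@H:5](c2ccc(Cl)cc2)[S:2][O:6]1`, and the methyl member ends at `C[C:3]1=[CH:7][C@H:5](c2ccc(Cl)cc2)[S:2][O:6]1`. C5-C7 forms and O6-C3 forms, so a ring of five atoms closes through O6, C3, C7, C5 and S2. C5-S2 drops to a single bond, and C3-C7, a triple bond as drawn, stands as a double bond in the ring.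

That leaves some open questions. Does a hydroxyl group one carbon out from C3 change the barrier, and in which direction? Does it touch the new bond at C3? What happens at the other new bond, one atom further along? How evenly do the two new bonds grow?

Energy convention for these notes: energies are given in electronic energy at ωB97M-V/def2-TZVP//B3LYP-D3(BJ)/def2-SVP in the gas phase, unless something else is named, and a barrier is counted from the separated molecules. Between the two reactions, the calculation finds that going from the methyl member to the hydroxymethyl member lowers the barrier in electronic energy above the separated molecules at ωB97M-V/def2-TZVP//B3LYP-D3(BJ)/def2-SVP in the gas phase by 4.9 kcal/mol, from 18.3 kcal/mol to 13.4 kcal/mol.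

On to the transition states, where the reacting atoms form a ring of five atoms in each member. For everything on bond change, by bond order is meant the Wiberg bond order in the IAO basis, at B3LYP-D3(BJ)/def2-SVP. As for position on the path, the transition state is early in both members.

The group stands on C3. The bond to ask about next is O6-C3, the one that ends on that carbon, and then the mean of the two forming bonds. The two members are about the same in the mean share of their change in bond order that the two forming bonds have made and the share of its change in bond order that O6-C3 has made, all at the transition state.

The other new bond is C5-C7, which ends on C7, the neighbour of C3. How far has it come in each member? The share of its change in bond order that C5-C7 has made at the transition state of the hydroxymethyl member, 42%, is larger than that at the transition state of the methyl member, 36%. Comparing the two new bonds of one member, at the transition state of the hydroxymethyl member, C5-C7 is further along than O6-C3.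

How evenly do the bonds change overall? The synchronicity at the transition state of the hydroxymethyl member, 0.67, is smaller than that at the transition state of the methyl member, 0.79.

Now the far end of the step, the closed ring. There, the reaction energy in electronic energy between the separate, relaxed molecules of the two sides at ωB97M-V/def2-TZVP//B3LYP-D3(BJ)/def2-SVP in the gas phase for the hydroxymethyl member, -54.8 kcal/mol, is lower than that for the methyl member, -53.5 kcal/mol.

One more look at the barriers, this time at the level used for the geometries: the barrier in electronic energy above the separated molecules at B3LYP-D3(BJ)/def2-SVP in the gas phase for the hydroxymethyl member, 2.4 kcal/mol, is lower than that for the methyl member, 9.6 kcal/mol.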